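The forecaster could see the structures of this step, the bonds that change, the level and the medium. It could see no number from the calculation. The step as drawn is `c1ccc(-[c:2]2[cH:5][cH:1][c:3]([O:7][CH2:8][CH:4]=[CH2:10])[cH:6][cH:9]2)nc1>>c1ccc([C:2]2=[CH:5][C@@H:1]([CH2:10][CH:4]=[CH2:8])[C:3](=[O:7])[CH:6]=[CH:9]2)nc1`.

As drawn, from left to right, this step is a Claisen-type [3,3]-sigmatropic rearrangement of an allyl vinyl or allyl aryl ether, sulfide or amine.

Reading the reactant from left to right along the ether, the oxygen O7 sits on the ring carbon C3, and the allyl chain runs from O7 through C8 and C4 to the end carbon C10. C1 is a ring carbon next to C3. C2 stands across the ring from C3 and carries the pyridyl group. The bond C1-C10 forms and the bond O7-C8 breaks. In the drawn product, C3-O7 and C8-C4 have each risen to a double bond, while C4-C10 and C1-C3 have each dropped to a single bond. C1 now carries a hydrogen and the allyl chain, and the carbon ring is a benzene ring no longer.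

The forecaster reasoned that the ring would have to give up part of its benzene stabilisation on the way to the saddle point. It expected that cost to add to the barrier. The forecaster expected the pyridyl group on C2 to have a small effect on the barrier. The forecaster assumed that the unsubstituted allyl chain would bias neither end. For the geometry, the forecaster pictured a clearly stretched carbon-oxygen bond and a forming carbon-carbon bond that would still be long. The forecaster reasoned that the product would be relatively unstable, so the transition state should shift somewhat toward the product. It concluded that both partial bonds would stay short of their final values, and that the transition state would be central.

Now to the calculation, and to the geometry of the top of the pass. It locates a saddle point with a single imaginary frequency of 362i cm-1. The six-membered ring of the transition state is a chair.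

How far apart are the atoms of the new bond at that point? The structure has a C1-C10 distance of 2.22 Å at the transition state. The forecast of 2.20 Å for C1-C10 is 0.02 Å shorter than the calculated value and counts as a hit. The same pair of atoms ends up with a C1-C10 distance of 1.57 Å at the product end of the path.

The carbon-oxygen bond starts out with an O7-C8 distance of 1.42 Å at the reactant end of the path. At the saddle point the structure shows an O7-C8 distance of 2.15 Å at the transition state. The forecast of 1.95 Å for O7-C8 is 0.20 Å shorter than the calculated value.

Distances are one measure, and electrons in the bonds are another. Charges are IAO charges and bond orders are Wiberg bond orders in the IAO basis, at B3LYP-D3(BJ)/def2-SVP. The two bonds in play carry a bond order of 0.36 for C1-C10 at the transition state and a bond order of 0.28 for O7-C8. C1-C10 has made 38% of its change in bond order, and O7-C8 has made 71% of its change in bond order. On average the two forming and breaking bonds stand at 55% of their change in bond order, with a synchronicity of 0.70 at the transition state. The blind forecast that the transition state would be central holds: this is a central transition state.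

At the transition state, O7-C8 is further along than C1-C10. Along the path the bonds change in one stage. In the motion across the saddle point, of the stretching of the two forming and breaking bonds in the imaginary mode, C1-C10 makes up 51%.

What are the remaining bonds doing at that moment? The allyl chain shows a bond order of 1.52 for C8-C4 at the transition state and a bond order of 1.42 for C4-C10. The link from the ring to the oxygen has a bond order of 1.46 for C3-O7. The carbon ring shows a bond order of 1.16 for C1-C3, a bond order of 1.29 for C1-C5 and a bond order of 1.50 for C5-C2. Across the ring stands a bond order of 1.62 for C9-C6.

The oxygen carries -0.33 e on O7 at the reactant end of the path and -0.45 e on O7 at the transition state. Its old partner carries -0.04 e on C8 at the reactant end of the path and -0.15 e on C8 at the transition state.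

That leaves the energies, which a chemist planning this step wants to see. The setting, unless another is named: electronic energy, ωB97M-V/def2-TZVP//B3LYP-D3(BJ)/def2-SVP, the gas phase, with a barrier measured from the minimum at the reactant end of the path. Between the two ends, the step comes with a reaction energy of 11.1 kcal/mol at ωB97M-V/def2-TZVP//B3LYP-D3(BJ)/def2-SVP in the gas phase, in electronic energy, between the minima at the two ends of the path. For the climb itself, the calculation gives a 39.7 kcal/mol barrier at ωB97M-V/def2-TZVP//B3LYP-D3(BJ)/def2-SVP in the gas phase, in electronic energy, above the minimum at the reactant end of the path. The blind forecast of 33.0 kcal/mol for the barrier in electronic energy above the minimum at the reactant end of the path at ωB97M-V/def2-TZVP//B3LYP-D3(BJ)/def2-SVP in the gas phase lies 6.7 kcal/mol under the calculated value.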